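`C[Si](C)(C)[CH:9]=[N+:4]=[N-:5].FC(F)[C:1]#[CH:7]>>C[Si](C)(C)[C@@H:9]1[N:4]=[N:5][CH:7]=[C:1]1C(F)F`

`[CH2:9]=[N+:4]=[N-:5].FC(F)[C:1]#[CH:7]>>FC(F)[C:1]1=[CH:7][N:5]=[N:4][CH2:9]1`

One class holds both reactions shown: taken from left to right as drawn, either one is a 1,3-dipolar cycloaddition of a diazo compound to an alkyne.

The single change between the two reactions stands on C9: the trimethylsilyl member carries a trimethylsilyl group on this carbon, and the hydrogen member carries a hydrogen in its place. Each left-hand side holds two separate molecules. One is the diazo compound, a chain of C9, N4 and N5 with a positive formal charge on N4 and a negative one on N5; C9 bears a hydrogen beside the varied group. The other is the alkyne, the same in both members, with a triple bond between C1 and C7, a difluoromethyl group on C1 and a hydrogen on C7. Each right-hand side holds one neutral molecule, a ring of five atoms: C9, N4, N5, C7 and C1. This ring has two bonds that the left-hand side lacks, C9-C1 and N5-C7. Of the bonds already present on the left-hand side, C9-N4 drops to a single bond and C1-C7 drops to a double bond, and the formal charges on N4 and N5 are gone. The varied group sits on C9 on both sides of each reaction, directly on an atom whose bonds change.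

At neither level is a structure relaxed again: reactants and products stand as optimised at B3LYP-D3(BJ)/def2-SVP; a difference of 1.0 kcal/mol or less is too close to call; above that, the lower reaction energy is the more negative or less positive one; neither the kind of energy nor the medium changes: each number is an electronic reaction energy in the gas phase; for both members the reaction energy is taken between the separate, relaxed molecules of the two sides, right-hand side less left-hand side.

The trimethylsilyl member has a reaction energy of -57.4 kcal/mol at M06-2X/def2-TZVP, the hydrogen member one of -56.4 kcal/mol; with a difference of 1.0 kcal/mol no lower member is named.

At ωB97M-V/def2-TZVP, -61.7 kcal/mol is computed as the reaction energy of the trimethylsilyl member, -60.5 kcal/mol as that of the hydrogen member; the two differ by 1.2 kcal/mol, with the trimethylsilyl member the lower.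

The difference, the hydrogen member's reaction energy less the trimethylsilyl member's, is what a formal exchange would cost or give: the hydrogen member's reaction forwards together with the trimethylsilyl member's backwards.

As the level changes, the trimethylsilyl member's reaction energy shifts by -4.3 kcal/mol, the hydrogen member's by -4.1 kcal/mol; with its sign, the difference is +1.0 kcal/mol before and +1.2 kcal/mol after the change, 0.2 kcal/mol apart.

The count for this class covers 566 pairs built from 491 reactions: the median sizes are 5.2 kcal/mol for the shift of a reaction energy and 0.4 kcal/mol for the change of a difference; in eight pairs out of ten the change stays at 0.7 kcal/mol or less; ranking is possible at M06-2X/def2-TZVP for 446 pairs: at ωB97M-V/def2-TZVP the ranking comes out the same in 436, opposite in none, too close to call in 10; this pair was itself counted for the class.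

If a further pair from the class is to be judged, the difference at M06-2X/def2-TZVP is kept as the estimate at ωB97M-V/def2-TZVP, with 0.7 kcal/mol either way covering eight cases out of ten; in 436 of the 446 ranked pairs the lower member stays the same; one reaction energy alone shifts by 5.2 kcal/mol in the median, at least double the 0.4 kcal/mol of a difference; what is measured is the change of level, not the error of either level.

Carried over unchanged, this pair's difference would be off by 0.2 kcal/mol, within the 0.7 kcal/mol allowed; no ranking can be given at M06-2X/def2-TZVP; at ωB97M-V/def2-TZVP the trimethylsilyl member is the lower.

How often such an estimate holds was counted on some computed cases of the class; for further cases it may hold less often.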